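`CC[C@H]1[C@H](C=O)[C@@:1]2(C)[N:9]=[CH:7][C@@H:2]1[N:4]=[N:8]2>>CC[C@H]1[C@H](C=O)[C:1](C)=[N:9][CH:7]=[CH:2]1.[N:4]#[N:8]`

`C[C@@:1]12[C@H](C=O)[C@@H](C(F)(F)F)[C@@H:2]([CH:7]=[N:9]1)[N:4]=[N:8]2>>C[C:1]1=[N:9][CH:7]=[CH:2][C@H](C(F)(F)F)[C@H]1C=O.[N:4]#[N:8]`

Read from left to right, both reactions drawn here are of one class: each is a retro-Diels-Alder loss of dinitrogen from the bridged adduct of an azine and an alkene or allene.

Same in both: a bridged bicycle with bridgeheads C1 and C2, where C1 carries a methyl group and C2 a hydrogen. Three two-atom bridges join them. One is N8 and N4, drawn with a nitrogen-nitrogen double bond, N8 on C1 and N4 on C2. The next is N9 and C7, drawn with a carbon-nitrogen double bond, N9 on C1 and C7 on C2. The third is a pair of saturated, unlabelled carbons.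

Both reactions break the same two bonds, C1-N8 and N4-C2, and no bond forms between atoms that start out apart. N8-N4 ends up as the triple bond of dinitrogen. In the remaining ring, C1-N9 rises to a double bond, C7-N9 drops to a single bond and C2-C7 rises to a double bond.

Now the substituents. The saturated carbon on C1 bears an aldehyde group in both members. The saturated carbon on C2 bears the one group that changes: ethyl in the ethyl member, trifluoromethyl in the trifluoromethyl member. That group sits next to C2, an atom that loses its bond to N4.

Products of each: dinitrogen and a six-membered ring made of C1, N9, C7, C2 and the two saturated carbons, all substituents still in place.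

No structure is optimised anew in the solvent model: the geometries are the gas-phase ones; electronic energy and the level B3LYP-D3(BJ)/def2-SVP apply to every barrier here; either member's barrier starts from the reactant at its lowest located minimum; at 1.0 kcal/mol or less a gap counts as too close to call.

In the gas phase the barrier is 7.6 kcal/mol for the ethyl member and 6.6 kcal/mol for the trifluoromethyl member: the two lie 1.0 kcal/mol apart, too close to call.

In a conductor-like polarizable continuum model of acetonitrile the calculation gives 9.4 kcal/mol for the ethyl member and 8.1 kcal/mol for the trifluoromethyl member; the trifluoromethyl member's is the lower by 1.3 kcal/mol.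

The change from the gas phase to the conductor-like model of acetonitrile moves the ethyl member's barrier by +1.8 kcal/mol and the trifluoromethyl member's by +1.5 kcal/mol; the gap, the trifluoromethyl member's barrier less the ethyl member's, goes from -1.0 kcal/mol to -1.3 kcal/mol: a move of 0.3 kcal/mol.

Over 416 counted pairs, made of 385 reactions of this class, a barrier's move has a median size of 1.7 kcal/mol, a gap's move one of 0.1 kcal/mol, and eight of ten gaps move by no more than 0.3 kcal/mol; taken over the 71 pairs whose gap is called in the gas phase: the same order in the conductor-like model of acetonitrile in 44, the other order in none, too close to call in 27; the class's count takes in this pair too.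

Turning to a further pair of the class, the gap in the conductor-like model of acetonitrile is usually found within 0.3 kcal/mol of the gap in the gas phase; a barrier by itself moves by 1.7 kcal/mol in the median, at least twice as far as a gap (0.1 kcal/mol); none of these numbers says how accurate the continuum model is.

Here the gap moves by 0.3 kcal/mol, which is within the allowance of 0.3 kcal/mol; and an order that cannot be called in the gas phase is called in the conductor-like model of acetonitrile: the lower barrier is the trifluoromethyl member's.

How often such an estimate holds was counted on some computed cases of the class; for further cases it may hold less often.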